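`CC(C)(C)[C:1]1=[C:8](C)[CH2:9]O[CH2:5]1>>CC(C)(C)[c:1]1[c:8](C)[cH:9]o[cH:5]1.[H][H]`

`C[C:8]1=[C:1](c2ccccn2)[CH2:5]O[CH2:9]1>>C[c:8]1[c:1](-c2ccccn2)[cH:5]o[cH:9]1.[H][H]`

Each of the two reactions drawn here, read from left to right, is a loss of dihydrogen from a five-membered ring (a 1,4-elimination across the ring).

The tert-butyl member and the 2-pyridyl member differ in one group, the substituent on C1: the tert-butyl member carries a tert-butyl group there, and the 2-pyridyl member carries a 2-pyridyl group, joined to C1 through the carbon next to the pyridine nitrogen. Each reactant is a dihydrofuran, a five-membered ring of four carbons and one oxygen. Going round the ring, C1 is double-bonded to C8, which bears a methyl group; C8 is joined to the methylene carbon C9, C9 to the oxygen, the oxygen to the methylene carbon C5, and C5 back to C1. In both reactions the bonds H5-C5 and C9-H9 break, and the new bond H5-H9 forms. Within the ring, C1-C8 drops to a single bond, while C5-C1 and C8-C9 each rise to a double bond. The varied group stands on C1, directly next to C5, which loses H5, and two bonds from C9, which loses H9. Each reaction gives dihydrogen and a furan that bears the methyl group on C8 and the varied group on C1.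

Either member's barrier starts from the reactant at its lowest located minimum; no lower barrier is named where the two lie within 1.0 kcal/mol; no structure is optimised anew in the solvent model: the geometries are the gas-phase ones; the kind of energy and the level stay the same throughout: electronic energy, at B3LYP-D3(BJ)/def2-SVP. The barriers in the gas phase are 50.3 kcal/mol for the tert-butyl member and 51.7 kcal/mol for the 2-pyridyl member; between the two lies a gap of 1.4 kcal/mol, the tert-butyl member being the lower. In a conductor-like polarizable continuum model of toluene one finds a barrier of 50.3 kcal/mol for the tert-butyl member and of 51.8 kcal/mol for the 2-pyridyl member; the tert-butyl member's is the lower by 1.5 kcal/mol. The change from the gas phase to the conductor-like model of toluene moves the tert-butyl member's barrier by 0.0 kcal/mol and the 2-pyridyl member's by +0.1 kcal/mol; the gap between the two, counted as the 2-pyridyl member's barrier less the tert-butyl member's, changes from +1.4 kcal/mol to +1.5 kcal/mol, by 0.1 kcal/mol. Taking the counted pairs of the class together, 213 pairs of 178 reactions, a single barrier moves by a median of 0.4 kcal/mol, the gap of a pair by a median of 0.1 kcal/mol, signs left aside; eight of ten gaps keep within 0.1 kcal/mol; 60 of the pairs have a gap that is called in the gas phase: in the conductor-like model of toluene the order is kept in 53 of these, turned round in none and too close to call in 7; this pair is among those counted. If a further pair of this class is in question, the gap in the gas phase carries over to the conductor-like model of toluene as it is, within 0.1 kcal/mol in eight cases of ten; a single barrier is another matter: its median move, 0.4 kcal/mol, is at least twice the gap's, 0.1 kcal/mol; these numbers are on the change of medium alone, not on how true the continuum model is. The gap of this pair moves by 0.1 kcal/mol, which lies within the 0.1 kcal/mol of eight in ten; the tert-butyl member has the lower barrier in the gas phase and in the conductor-like model of toluene alike: the order holds.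

How often such an estimate holds was counted on some computed cases of the class; for further cases it may hold less often.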